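The question: for the step `CC(=O)O/[CH:9]=[CH:4]/[CH:1]=[CH2:7].C[C:5](C)=[CH:2][N+](=O)[O-]>>CC(=O)O[C@H:9]1[CH:4]=[CH:1][CH2:7][C:5](C)(C)[C@H:2]1[N+](=O)[O-]`, what barrier does each of several levels of theory give on one set of optimised structures, and by how much does each level shift it?

Two new bonds have to be made, C7-C5 and C9-C2. C7-C1 drops to a single bond, C4-C9 drops to a single bond, C5-C2 drops to a single bond, and C1-C4 rises to a double bond. Every pair of atoms bonded on the left stays bonded on the right. In `[CH2:7]=[CH:1]/[CH:4]=[CH:9]/OC(C)=O` the chain runs C9, C4, C1, C7, with the acetate oxygen on C9 and a methylene end at C7. In `C[C:5](C)=[CH:2][N+](=O)[O-]` C5 carries two methyl groups and C2 carries the nitro group. Closing both new bonds gives `CC(=O)O[C@H:9]1[CH:4]=[CH:1][CH2:7][C:5](C)(C)[C@H:2]1[N+](=O)[O-]`, with a six-membered ring made of C9, C4, C1, C7, C5 and C2. The step drawn here, read from left to right, is a Diels-Alder reaction.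

The saddle point between the two sides is endo, with nitro as the reference group, and the reacting atoms there form a ring of six atoms. The saddle point and the minima on both sides were optimised at B3LYP-D3(BJ)/def2-SVP, and every other level here is a single point on those structures. What does each of the other levels do to the barrier, how high is the barrier at each, and what becomes of the reaction energy? The level is B3LYP-D3(BJ)/def2-SVP in the gas phase, the energies are given in electronic energy and a barrier is counted from the separated molecules, unless something else is named.

The basis sets come first. In electronic energy in the gas phase, the change from B3LYP-D3(BJ)/def2-SVP to B3LYP-D3(BJ)/6-31G(d)//B3LYP-D3(BJ)/def2-SVP moves the barrier, counted from the separated molecules, by 0.1 kcal/mol: the two values count as about the same. Next, in electronic energy in the gas phase, the change from B3LYP-D3(BJ)/def2-SVP to B3LYP-D3(BJ)/def2-TZVP//B3LYP-D3(BJ)/def2-SVP raises the barrier, counted from the separated molecules, by 5.7 kcal/mol. Two further levels bring in another functional on that last basis set. For the one, in electronic energy in the gas phase, the change from B3LYP-D3(BJ)/def2-SVP to PBE0-D3(BJ)/def2-TZVP//B3LYP-D3(BJ)/def2-SVP raises the barrier, counted from the separated molecules, by 3.6 kcal/mol. For the other, in electronic energy in the gas phase, the change from B3LYP-D3(BJ)/def2-SVP to ωB97M-V/def2-TZVP//B3LYP-D3(BJ)/def2-SVP raises the barrier, counted from the separated molecules, by 7.4 kcal/mol.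

How high is the barrier itself at each level? One set of structures, the saddle point and the minima on both sides as optimised at B3LYP-D3(BJ)/def2-SVP, gives a barrier in electronic energy above the separated molecules in the gas phase of 9.0 kcal/mol at B3LYP-D3(BJ)/def2-SVP, 9.1 kcal/mol at B3LYP-D3(BJ)/6-31G(d), 14.7 kcal/mol at B3LYP-D3(BJ)/def2-TZVP, 12.6 kcal/mol at PBE0-D3(BJ)/def2-TZVP and 16.4 kcal/mol at ωB97M-V/def2-TZVP.

Now the reaction energies, taken in the same order of levels. The calculation opens with a -43.4 kcal/mol reaction energy at B3LYP-D3(BJ)/def2-SVP in the gas phase, in electronic energy, between the separate, relaxed molecules of the two sides. The two basis sets that come next give a -42.8 kcal/mol reaction energy at B3LYP-D3(BJ)/6-31G(d)//B3LYP-D3(BJ)/def2-SVP in the gas phase, in electronic energy, between the separate, relaxed molecules of the two sides and a -34.6 kcal/mol reaction energy at B3LYP-D3(BJ)/def2-TZVP//B3LYP-D3(BJ)/def2-SVP in the gas phase, in electronic energy, between the separate, relaxed molecules of the two sides. The remaining two levels give a -44.9 kcal/mol reaction energy at PBE0-D3(BJ)/def2-TZVP//B3LYP-D3(BJ)/def2-SVP in the gas phase, in electronic energy, between the separate, relaxed molecules of the two sides and a -46.8 kcal/mol reaction energy at ωB97M-V/def2-TZVP//B3LYP-D3(BJ)/def2-SVP in the gas phase, in electronic energy, between the separate, relaxed molecules of the two sides.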